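I have this diazo compound and this alkyne in front of me: how does the ring form along the path, and how high is the climb?

Begin with the ring of five atoms in which the bonds change, here in the reaction as drawn: `CC(C)(C)[CH:6]=[N+:3]=[N-:5].FC(F)[C:9]#[CH:8]>>CC(C)(C)[C@H:6]1[N:3]=[N:5][CH:8]=[C:9]1C(F)F`

Let us read that ring one atom at a time. C6, N3 and N5 belong to the diazo compound, and C9 and C8 belong to the alkyne. On the left, C6 carries a hydrogen and the tert-butyl group and stands doubly bonded to N3. N3 bears a formal positive charge, and N5, at the end of the chain, bears a formal negative one. In the alkyne, C9 carries the difluoromethyl group and C8 carries a hydrogen.

Two bonds form, C6-C9 and N5-C8, and these close the ring. Notice the pairing: C6 joins the carbon with the difluoromethyl group, and N5 joins the carbon with the hydrogen. C6-N3 drops to a single bond. C9-C8, triple on the left, is drawn double on the right. The formal charges are gone on the right, and C6 is a stereocentre holding its hydrogen and the tert-butyl group.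

As drawn, from left to right, this step is a 1,3-dipolar cycloaddition of a diazo compound to an alkyne.

To follow this along the path, we need two conventions. Unless something else is named, an energy here is an electronic energy at B3LYP-D3(BJ)/def2-SVP in the gas phase, and a barrier is counted from the complex of the two partners. By bond order is meant the Wiberg bond order in the IAO basis.

Now look at C6 and C9, then at N5 and C8: in the calculation, at 3% of the stretch of the path in which the bonds change the electronic energy at B3LYP-D3(BJ)/def2-SVP in the gas phase is 6.0 kcal/mol above the complex of the two partners, with C6-C9 at 2.68 Å (bond order 0.07), N5-C8 at 2.62 Å (0.07).

Where along the stretch in which C6-C9 and N5-C8 change does the transition state lie? The transition state comes at 34% of the stretch of the path in which the bonds change.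

How high does the path stand at that point? The calculation gives a barrier in electronic energy above the complex of the two partners at B3LYP-D3(BJ)/def2-SVP in the gas phase that comes to 12.0 kcal/mol. Beside it stands a barrier in electronic energy above the complex of the two partners at ωB97M-V/def2-TZVP//B3LYP-D3(BJ)/def2-SVP in the gas phase that comes to 13.9 kcal/mol.

How far have the bond changes come at the transition state? Judged by how far the bond changes have come at the transition state, 25% on average (under 40% early, over 60% late), the transition state is early; the per cent of the stretch says where it lies on the way, which is another measure.

The path has a single stage.

Back to the same two pairs of atoms, C6 with C9 and N5 with C8: at 76% of the stretch of the path in which the bonds change the electronic energy at B3LYP-D3(BJ)/def2-SVP in the gas phase is 17.5 kcal/mol below the complex of the two partners, with C6-C9 at 1.79 Å (bond order 0.84), N5-C8 at 1.83 Å (0.79).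

At 76% of that stretch the path is not yet at its end: the energy there lies 36.2 kcal/mol above the minimum at the product end of the path. Over the whole step the calculation finds a reaction energy of -53.7 kcal/mol in electronic energy between the minima at the two ends of the path at B3LYP-D3(BJ)/def2-SVP in the gas phase.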